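Bonds to make and break in `C/[N:6]=[N+:3](\C)[N-:9]C(=O)C(F)(F)F.C1CC1[CH:1]=[CH2:8]>>C[N:6]1[N:3](C)[N:9](C(=O)C(F)(F)F)[CH2:8][C@H:1]1C1CC1`: N6-C1 and N9-C8 form, N6-N3 drops to a single bond, and C1-C8 drops to a single bond. As drawn, from left to right, this step is a 1,3-dipolar cycloaddition of an azimine to an alkene. Now the partners, one at a time. The azimine is an open chain of three nitrogens, N6, N3 and N9, with N3 in the middle. N6 is one end of the chain: it carries a methyl group and has its double bond to N3. N3 carries a second methyl group and the formal positive charge. N9 is the other end: it carries the formal negative charge and a trifluoroacetyl group, with the carbonyl carbon directly on N9 and three fluorines on the carbon next to it. The end nitrogens have no hydrogen on them. In the alkene, C8 is a methylene end with two hydrogens, and C1 carries one hydrogen and a cyclopropyl group. That three-membered ring takes no part in the bond changes and stands intact in the product. The pairing of the ends is worth noting: N6, the end with the methyl group, bonds to C1, the carbon with the cyclopropyl group, and N9, the end with the trifluoroacetyl group, bonds to the methylene end C8. Every hydrogen stays on the carbon that carried it. New in the product is a saturated five-membered ring of N6, N3, N9, C8 and C1, with the formal charges gone. C1 is now a stereocentre, drawn with one configuration, and bears N6, C8, the cyclopropyl group and its hydrogen. Barriers from the separated molecules, in electronic energy, in the gas phase, on geometries optimised at B3LYP-D3(BJ)/def2-SVP. This step's numbers are for its endo transition state. This step's barrier reads 4.1 kcal/mol at B3LYP-D3(BJ)/def2-SVP and 13.0 kcal/mol at ωB97M-V/def2-TZVP, a move by +8.9 kcal/mol. That move has a median of +7.6 kcal/mol in its class (154 steps computed alike) and runs from +5.4 kcal/mol to +9.5 kcal/mol in eight of ten: this step lies inside that span. The barrier at B3LYP-D3(BJ)/def2-SVP with the class's median added came within 2.2 kcal/mol of the barrier at ωB97M-V/def2-TZVP in eight of ten or more of these steps: allow for as much on a next step of the class. This step's own sum, 11.7 kcal/mol, misses its barrier at ωB97M-V/def2-TZVP by 1.3 kcal/mol: within the allowance.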